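`CC(C)[C:4]#[N+:7][C-:10](C)[CH:3]=[C:6](C)[CH3:1]`

To make: H1-C4. To break: H1-C1. Drawn out, the step is `CC(C)[C:4]#[N+:7][C-:10](C)[CH:3]=[C:6](C)[CH3:1]>>CC(C)/[CH:4]=[N:7]/[C:10](C)=[CH:3]\[C:6](C)=[CH2:1]`. The step drawn here, read from left to right, is a [1,6] shift of hydrogen from a methyl group, cis to the dipole on the far carbon of the vinyl group, to the nitrile carbon of a C-vinyl nitrile ylide, giving a 2-azatriene.

The reactant `C[C:6]([CH3:1])=[CH:3][C-:10](C)[N+:7]#[C:4]C(C)C` is an open chain with a formal positive charge on N7 and a formal negative charge on C10. C4, the nitrile carbon, has an isopropyl group and a triple bond to N7, and it carries no hydrogen. C10 bears a methyl group and the vinyl group, whose near carbon is C3, with one hydrogen, and whose far carbon is C6. C6 holds two methyl groups; one of them is C1, the carbon that carries H1 and two other hydrogens. H1 passes from C1 to C4, and four atoms lie between those two along the chain: C6, C3, C10 and N7. In the product `[CH2:1]=[C:6](C)/[CH:3]=[C:10](C)\[N:7]=[CH:4]\C(C)C`, C4 bears the former H1 and the isopropyl group and is double-bonded to N7. C1-C6 rises to a double bond, which makes C1 a methylene end. C3-C10 rises to a double bond, and C6-C3 drops to a single bond. The product carries no formal charges.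

Geometries from B3LYP-D3(BJ)/def2-SVP; on them electronic energies in the gas phase, barriers from the reactant at its lowest located minimum. -1.4 kcal/mol: by so much this step's barrier moves from B3LYP/def2-SVP, 12.2 kcal/mol, to B3LYP-D3(BJ)/def2-SVP, 10.8 kcal/mol. In its class 166 steps are computed alike, median move -1.9 kcal/mol; eight of ten moves range from -3.2 kcal/mol to -0.7 kcal/mol: this step lies inside that span. The barrier at B3LYP-D3(BJ)/def2-SVP of a next step computed alike is estimated by its barrier at B3LYP/def2-SVP with the class's median added, give or take 1.3 kcal/mol: eight of ten or more of the counted steps lay inside. Taken as it is, this step's barrier at B3LYP/def2-SVP misses the one at B3LYP-D3(BJ)/def2-SVP by 1.4 kcal/mol; once the median is added the distance is 0.5 kcal/mol (the sum: 10.3 kcal/mol): within the allowance. This step belongs to the 166 steps counted.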